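What happens when this methylpyridine meets this alkyl bromide, and how high is the barrier?

Good question, and the drawing comes first: `Cc1ccc[n:2]c1.N#C[CH2:8][Br:1]>>Cc1ccc[n+:2]([CH2:8]C#N)c1.[Br-:1]`. On the left stands a six-membered ring with one nitrogen, N2, and a methyl group on a ring carbon that is separated from N2 by one ring atom. The partner is small: C8 is a methylene carbon that carries a cyano group and Br1. On the right N2 has a formal positive charge and carries C8 with its cyano group, while Br1 stands alone as bromide. Read across the arrow, N2-C8 forms and C8-Br1 breaks. The step drawn here, read from left to right, is a Menshutkin-type alkylation of an azine at nitrogen by an alkyl halide.

Now, what would one expect from these structures alone? The forecaster reasoned that N2 would attack C8 from the side opposite Br1 and push bromide out in a single bimolecular displacement. It expected a path in one stage with no intermediate. The forecaster thought that the methyl group should raise the nucleophilicity of N2 only slightly. The forecaster argued that the cyano group on C8 should lower the barrier relative to a plain alkyl bromide. It expected bromide to be a good leaving group. The forecaster judged that an activated electrophile in a polar continuum should ease the climb from the complex. The forecaster concluded that the two bond changes would occur together with neither clearly leading. It expected a central transition state.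

Now let the calculation speak, and let us agree on the ground rules. Energies are given in electronic energy at B3LYP-D3(BJ)/ma-def2-SVP (with p functions on hydrogen) in a conductor-like polarizable continuum model of acetonitrile, unless something else is named, and a barrier is counted from the complex of the two partners; the geometries were optimised in that medium too. The bond orders are of Wiberg's kind, in the IAO basis.

We walk the path from the reactant end. Look at the atoms N2, C8 and Br1: at 24% of the stretch of the path in which the bonds change the electronic energy at B3LYP-D3(BJ)/ma-def2-SVP (with p functions on hydrogen) in a conductor-like polarizable continuum model of acetonitrile is 9.1 kcal/mol above the complex of the two partners, with N2-C8 at 2.34 Å (bond order 0.15), C8-Br1 at 2.25 Å (0.72).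

Where does the transition state lie? The transition state comes at 44% of the stretch of the path in which the bonds change. The blind forecast that the transition state would be central holds: judged by how far the bond changes have come at the transition state, 41% on average (under 40% early, over 60% late), the transition state is central; the per cent of the stretch says where it lies on the way, which is another measure.

How high does it stand? The calculation gives a 19.4 kcal/mol barrier in electronic energy above the complex of the two partners at ωB97M-V/def2-TZVP//B3LYP-D3(BJ)/ma-def2-SVP (with p functions on hydrogen) in a conductor-like polarizable continuum model of acetonitrile. Beside that value stands a 12.2 kcal/mol barrier in electronic energy above the complex of the two partners at B3LYP-D3(BJ)/ma-def2-SVP (with p functions on hydrogen) in a conductor-like polarizable continuum model of acetonitrile. The blind forecast of 17.0 kcal/mol for the barrier in electronic energy above the complex of the two partners at B3LYP-D3(BJ)/ma-def2-SVP (with p functions on hydrogen) in a conductor-like polarizable continuum model of acetonitrile was 4.8 kcal/mol too high.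

Now each bond by itself: N2-C8 is half changed at 57% of the stretch of the path in which the bonds change, and C8-Br1 is half changed at 44% of that stretch. As to the sequence, the blind forecast that the two bonds would change together along the path has the numbers leaning against it: they put the breaking of C8-Br1 ahead, though not by enough on every measure for a firm call.

Then the same three atoms again, C8, N2 and Br1: at 100% of the stretch of the path in which the bonds change the electronic energy at B3LYP-D3(BJ)/ma-def2-SVP (with p functions on hydrogen) in a conductor-like polarizable continuum model of acetonitrile is 11.2 kcal/mol below the complex of the two partners, with N2-C8 at 1.59 Å (bond order 0.87), C8-Br1 at 2.95 Å (0.05). Mind you, the point at 100% of that stretch is not the path's end: its energy stands 11.4 kcal/mol above the minimum at the product end of the path. The calculation finds a reaction energy in electronic energy between the minima at the two ends of the path at B3LYP-D3(BJ)/ma-def2-SVP (with p functions on hydrogen) in a conductor-like polarizable continuum model of acetonitrile that comes to -22.6 kcal/mol. The blind forecast that the path would run in one stage holds: the path runs in one stage.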